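The bonds to be made between `Br[C:1]#[N+:2][O-:8]` and `c1cc([C:5]2=[CH:6]CCC2)co1` are either C1-C6 and O8-C5 or C1-C5 and O8-C6. What can the drawing settle on its own? It shows C1 carrying the bromine and triply bonded to N2, with the formal positive charge on N2 and the negative one on O8. In the partner, C5 bears the furan ring, C6 bears a hydrogen, and both belong to a ring of five carbon atoms. Either way C5-C6 drops to a single bond, and C1-N2 is drawn double in the product. A new ring closes through C1, N2, O8, C5 and C6.

The fork lies in the pairing. Path 1 joins O8 to C5, the carbon with the furan ring, and ends at `Br[C:1]1=[N:2][O:8][C@:5]2(c3ccoc3)CCC[C@H:6]12`. Path 2 joins C1 to that same carbon and ends at `BrC1=NO[C@@H]2CCC[C@]12c1ccoc1`. The drawings give two products and two pairings, and they give no energies at all. So several things have to be known. Where on the path does each transition state stand? How high is each barrier, counted from one common zero? Can the two barriers be told apart with any confidence? And if the transition states differ, in what do they differ?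

Take the transition states. In both paths the reacting atoms form a ring of five atoms. That is shared, and it separates nothing. A statement on the change in a bond needs a stated measure, and here the bond orders are of Wiberg's kind, in the IAO basis and the charges are IAO charges, at B3LYP-D3(BJ)/def2-SVP. On position along the path, the calculation is plain: the transition state is early in both paths.

Now the heights, and a sceptic wants the convention named before any figure: what follows is electronic energy at ωB97M-V/def2-TZVP on geometries from B3LYP-D3(BJ)/def2-SVP in the gas phase, with each barrier counted from the separated molecules, wherever nothing else is named. Which pairing has the lower barrier, if either has? For the two heights, the barrier in electronic energy above the separated molecules at ωB97M-V/def2-TZVP//B3LYP-D3(BJ)/def2-SVP in the gas phase on path 1, 8.8 kcal/mol, and that on path 2, 9.3 kcal/mol, are about the same. How wide is the gap, exactly? The barrier in electronic energy above the separated molecules at ωB97M-V/def2-TZVP//B3LYP-D3(BJ)/def2-SVP in the gas phase of path 2 and that of path 1 lie 0.5 kcal/mol apart, which counts as about the same. Does a gap of that size allow a verdict between the two? In this calculation, path 1 and path 2 lie too close to name a winner.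

The products are a separate question from the barriers, and they need their own figure. For the two ends of the paths, the reaction energy in electronic energy between the separate, relaxed molecules of the two sides at ωB97M-V/def2-TZVP//B3LYP-D3(BJ)/def2-SVP in the gas phase on path 1, -60.1 kcal/mol, is lower than that on path 2, -58.6 kcal/mol.

What remains is the inside of the two transition states, one question at a time. What is shared by the two saddle points? Here the two paths are about the same in the mean share of their change in bond order that the two forming bonds have made, the charge on C1 and the charge on O8, all at the transition state. How evenly is the bond making spread over the two new bonds in each path? On that measure, the synchronicity at the transition state of path 1, 0.71, is smaller than that at the transition state of path 2, 0.95.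

The charges on the two ring carbons need the pairings kept in view. In path 1, C6 is the atom meeting C1, and in path 2 that atom is C5. What do the two carbons carry at each saddle point? Path 1 shows C6 with a charge of -0.15 e at the transition state of path 1 and C5 with a charge of 0.04 e. Path 2 shows C5 with a charge of -0.01 e at the transition state of path 2 and C6 with a charge of -0.09 e.

One test is left for a careful reader: how do the two barriers look at the level that supplied the geometries? The barrier in electronic energy above the separated molecules at B3LYP-D3(BJ)/def2-SVP in the gas phase on path 2, 4.3 kcal/mol, is higher than that on path 1, 3.0 kcal/mol.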